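Bonds to make and break in `CC(C)C[C:3](/[CH:7]=[N:9]/C)=[CH:8]/[O:1][C:5](C)=O>>CC(C)C/[C:3](=[CH:7]/[N:9](C)[C:5](C)=O)[CH:8]=[O:1]`: N9-C5 forms and O1-C5 breaks.

The step drawn here, read from left to right, is a 1,5-shift of an acyl group from oxygen to nitrogen.

Left side, for my own reference: one molecule, an imine and an enol ester sharing C3. C3 is double-bonded to C8 and singly bonded to C7, and its third substituent is an isobutyl group. C7 carries one hydrogen and is double-bonded to N9, which holds a methyl group. C8 also carries one hydrogen and is singly bonded to O1. C5 is the carbon of the acetyl group on O1, with a carbonyl oxygen and a methyl group of its own. The five atoms O1, C8, C3, C7 and N9 form an open chain, with C5 at one end on each side of the arrow.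

Right side: again one molecule, an enamide with an aldehyde on C3. N9 is now an amide nitrogen bonded to three carbons: C7, C5 and its methyl carbon. O1 is the aldehyde oxygen on C8. In the drawing, C7-C3 rises to a double bond and C8-O1 rises to a double bond, while N9-C7 drops to a single bond and C3-C8 drops to a single bond.

The comparison is of electronic energies in the gas phase; the two levels differ in how the energy is computed, not in the structures: the geometries are those of B3LYP-D3(BJ)/def2-SVP; reaction energies are differences between the reactant and the product, each at its lowest located minimum.

The reaction energy of this step is -5.3 kcal/mol at B3LYP-D3(BJ)/def2-SVP, -4.2 kcal/mol at B3LYP-D3(BJ)/def2-TZVP; that is a shift of +1.1 kcal/mol.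

Within the class, over 156 counted steps, the median shift is +1.5 kcal/mol and eight of ten fall between +0.6 kcal/mol and +2.4 kcal/mol; among those counted, this step lies inside that span.

Given a further step of the class, its reaction energy at B3LYP-D3(BJ)/def2-SVP plus 1.5 kcal/mol stands for the one at B3LYP-D3(BJ)/def2-TZVP, with a margin of 0.9 kcal/mol, that span's farthest reach from its median; the margin tells how well the one level can stand in for the other in this class, not how accurate either is.

For this step the rule yields -5.3 kcal/mol plus 1.5 kcal/mol, that is -3.8 kcal/mol, against -4.2 kcal/mol at B3LYP-D3(BJ)/def2-TZVP, 0.4 kcal/mol away, inside the margin.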